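How high is the barrier when this ruthenium hydride meets this ketone? Here is the step, from ruthenium hydride and ketone to ruthenium amide and alcohol: `Cc1cn2c([NH:7]C[C:1](C)=[O:8])nc(-c3ccccc3)nc2n1.[RuH:6]<-1<-2<-3<-4<-56(<-[NH2:5]CC[N]6S(=O)(=[O:3])C)<-[cH]6[cH]1[cH]5[cH]2[cH]4[cH]36>>Cc1cn2c([NH:7]C[C@H:1](C)[OH:8])nc(-c3ccccc3)nc2n1.[Ru:6]1<-2<-3<-4<-5<-6([N](CC[NH:5]1)S(=O)(C)=[O:3])<-[cH]1[cH]6[cH]5[cH]4[cH]3[cH]12`. Energies and geometries were produced by the neural network potential OrbMol v2. An arrow in the drawing shows a ligand atom that lends electrons to the metal, and neighbouring carbons with arrows are held side-on as one unit. In the starting complex Ru6 bears benzene and a mesylated ethylenediamine. H6 sits directly on Ru6, and H5 sits on N5, the amine nitrogen of the chelate, while O3 belongs to the sulfonyl group on the other nitrogen of the diamine. The change drawn is a transfer of two hydrogens, one from ruthenium and one from nitrogen, to a carbonyl group. As the drawing has it, C1-H6 and O8-H5 form while Ru6-H6 and N5-H5 break. The ketone carbon C1 carries O8, a methyl group and a methylene arm, and that arm ends at an amine nitrogen bearing H7, attached to a fused heteroaromatic ring system with a phenyl group. Just this step of the cycle was calculated. The two drawn molecules form a single complex at the start and at the end.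

The forecaster was given the structures, the type of step, the method and a remark on the start, but no number. The forecaster read the step as one concerted outer-sphere delivery, with the hydride H6 passing from Ru6 to C1 while the acidic proton H5 went from N5 to O8. It reasoned that a hydrogen bond from N5-H5 probably held the carbonyl already at the outset, perhaps helped by contacts from H7 or O3, and that little organisation was needed. It judged the neutral benzene complex electron-rich at the metal, with a quite hydridic H6 and a mildly activated C1, and it therefore expected a low barrier when counted from a bound complex. The forecaster also judged that the mesyl group drew density from the sulfonamide nitrogen and slightly lowered the hydricity. It weighed the trade of metal-hydrogen and nitrogen-hydrogen bonds for carbon-hydrogen and oxygen-hydrogen bonds, with the carbonyl pi bond lost, and expected a mildly uphill step. It reasoned that the new alcohol, hydrogen-bonding back to the amido nitrogen or a sulfonyl oxygen, softened that cost. From so even a step the forecaster expected a fairly central saddle, with hydride transfer leading the proton and the metal-hydride bond only modestly stretched.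

OrbMol v2 was fitted to ωB97M-V/def2-TZVPD, and a small network taught at that level on similar steps corrected the electronic energies. Zero-point energy is left out of the electronic energies, and a hydrogen moves in this step. Energies are gas-phase electronic energy, counted from the starting minimum. The answer to the opening question is a climb of 22.7 kcal/mol to the saddle point. The start is one located arrangement of the partners, in one conformer, which need not be the lowest. The step ends 7.6 kcal/mol above its start, leaving an activation barrier of 15.1 kcal/mol for the way back. Set against the forecast, the energies read as follows. For the barrier the forecast was 9.0 kcal/mol, 13.7 kcal/mol too low. The guess for end minus start, 3.0 kcal/mol, came out 4.6 kcal/mol too low.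

Now to the geometry. At the saddle point the hydride lies nearer to carbon than to the metal but still bridges both, and the proton is on the move. C1-H6 stands at 1.23 Å at the top, and Ru6-H6 measures 1.88 Å at the top. For C1-H6 at the saddle the forecast was 1.50 Å, 0.27 Å too long. The guess of 1.72 Å for Ru6-H6 in the transition structure lay 0.16 Å too short. At the top the angle Ru6-H6-C1 comes to 148°. On the proton side, N5-H5 is 1.24 Å at the top, and at the top O8-H5 reads 1.24 Å. At the top the angle N5-H5-O8 comes to 164°. The frame around the moving hydrogens completes the picture. At the top Ru6-N5 is 2.08 Å, and O8-C1 is 1.33 Å at the top. The distance H7···O3 keeps the value 2.0 Å from start to end. No bond lengths are given for the start and the end, as too few were checked. A stop on the way, at an ion pair in which only the hydride has moved, is not ruled out by this method, and it would mean a second saddle point.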